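`C[C:7]#[CH:5].Cl[B:3](Cl)[Cl:4]`

Take the bonds C5-B3, C7-Cl4 and B3-Cl4, and keep your eye on them in this reaction: `C[C:7]#[CH:5].Cl[B:3](Cl)[Cl:4]>>C/[C:7](=[CH:5]/[B:3](Cl)Cl)[Cl:4]`. The step drawn here, read from left to right, is a haloboration of an alkyne, boron and the halogen adding to one side over four centres. What do you have on the left? Two separate molecules: propyne, an alkyne with a triple bond between C5 and C7, and boron trichloride, with B3 at its centre and Cl4 as one of its three chlorines. What do you have on the right? One molecule, an alkene with C5 and C7 joined by a double bond, and a dichloroboryl group on C5. Which bonds are new there? C5-B3 forms, on the terminal carbon of the alkyne, and C7-Cl4 forms, on its inner carbon. Which bond is gone? B3-Cl4 breaks. What else sits on the reacting atoms in the drawing? You will find the methyl group on C7 and the hydrogen on C5. The class is one in which two molecules become one; geometries, harmonic frequencies and energies are all computed at B3LYP-D3(BJ)/def2-SVP in the gas phase; a reaction energy here is the product side's energy less the reactant side's, taken between the separate, relaxed molecules of the two sides. The correction of this step is +3.1 kcal/mol: its reaction energy is -22.7 kcal/mol in electronic energy and -19.6 kcal/mol with zero-point energy. Every vibration keeps some energy even at absolute zero, its zero-point energy; two molecules end as one, so free motion has turned into further vibrations, and the product side holds more zero-point energy. For the 22,029 computed steps of whatever class in which two molecules become one, the largest with 28 non-hydrogen atoms, the correction has a median of +4.5 kcal/mol, and four in five lie between +3.4 kcal/mol and +5.6 kcal/mol; a step of an unknown class can go by this: add 4.5 kcal/mol to its electronic reaction energy, give or take 1.1 kcal/mol. That margin comes from the classes counted, most of them cycloadditions, and holds less often outside them. Narrowed to this class (62 counted steps) the median correction is +2.7 kcal/mol and four in five fall between +2.4 kcal/mol and +3.1 kcal/mol; this step lies at the upper end of that range. Knowing the class sharpens the estimate: add 2.7 kcal/mol to the electronic reaction energy of a further step to reach the one with zero-point energy, margin 0.4 kcal/mol, that range's farthest reach from its median; the two margins come from how far the corrections scatter; the error of the level itself is in neither. Here the rule by the count of molecules yields -18.2 kcal/mol and the calculation -19.6 kcal/mol: a gap of 1.4 kcal/mol, outside that rule's margin of 1.1 kcal/mol. The class's rule, worked likewise: -22.7 kcal/mol plus 2.7 kcal/mol gives -20.0 kcal/mol, 0.4 kcal/mol from the computed -19.6 kcal/mol, inside the class's margin of 0.4 kcal/mol; of the two the class's rule lands nearer.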